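Question: which bonds change in the step `[H]/[N:9]=[CH:7]\[C:3](=C)[CH:1](O)[CH3:5]>>O[CH:1]=[CH2:5].C=[C:3]=[CH:7][NH2:9]`, and how high is its barrier?

The bond N9-H5 has to be made, and the bonds C5-H5 and C1-C3 have to be broken. By its class are meant the steps of two public data sets, computed anew, that share its pattern of bonds formed, broken and changed in order between the same elements.

The reactant `[H]/[N:9]=[CH:7]\[C:3](=C)[CH:1]([CH3:5])O` is a neutral, open-chain imine. Its nitrogen N9 bears one hydrogen and is double-bonded to C7. C7 carries one hydrogen and is joined by a single bond to C3. C3 bears a terminal methylene group through a double bond, and its remaining bond goes to C1. C1 carries a hydroxyl group, one hydrogen and the methyl carbon C5, and H5 is one of the three hydrogens on C5. The chain of H5, C5, C1, C3, C7 and N9 holds every reacting atom, and at the saddle point these atoms form a ring of six atoms.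

H5 passes from C5 to N9, C1-C3 breaks, and the molecule parts into two neutral fragments. One is the enol `[CH2:5]=[CH:1]O`: C1-C5 rises to a double bond, C1 keeps its hydroxyl group and its hydrogen, and C5 is now a methylene end. The other is the allene `C=[C:3]=[CH:7][NH2:9]`: C3-C7 rises to a double bond, which places C3 between two double bonds, and C7-N9 drops to a single bond. N9, holding H5 beside its own hydrogen, is now an amino group on C7, which keeps its one hydrogen.

Barriers from the minimum at the reactant end of the path, in electronic energy, in the gas phase, on geometries optimised at B3LYP-D3(BJ)/def2-SVP. From B3LYP/def2-SVP to B3LYP-D3(BJ)/def2-SVP this step's barrier goes from 69.7 kcal/mol to 69.5 kcal/mol: by -0.2 kcal/mol. For that change the class's median is -0.8 kcal/mol over 41 steps computed alike; eight of ten lie between -1.3 kcal/mol and -0.3 kcal/mol; this step lies over the upper end of that span. Add the class's median to a barrier at B3LYP/def2-SVP: in eight of ten or more of these steps the sum lay within 0.5 kcal/mol of the barrier at B3LYP-D3(BJ)/def2-SVP; on a next step of the class allow for as much. For this step the sum is 68.9 kcal/mol and the barrier at B3LYP-D3(BJ)/def2-SVP 69.5 kcal/mol: 0.6 kcal/mol apart, outside the allowance; with nothing added the two barriers lie 0.2 kcal/mol apart; this step is itself among the 41 steps counted.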